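Start with what sits on the reacting carbons. The diene `[CH2:7]=[CH:2]/[CH:8]=[CH:4]/F` carries a fluorine on its terminal carbon C4, while the other terminus, C7, is a plain methylene end. The dienophile `N#C/[CH:9]=[CH:6]/Cl` has a cyano group on C9 and a chlorine on C6, on opposite sides of the double bond. In the product `N#C[C@@H:9]1[CH2:7][CH:2]=[CH:8][C@H:4](F)[C@H:6]1Cl` the new bonds are C7-C9 and C4-C6. That puts fluorine and chlorine on neighbouring ring carbons. C2-C8 rises to a double bond, and each of C7-C2, C8-C4 and C9-C6 drops to a single bond. At the transition state the reacting atoms form a ring of six, in the endo arrangement.

The forecaster reasoned that the cyano group makes the dienophile a fair acceptor and that the fluorine gives only weakly through its lone pair. It reasoned that the diene has no alkyl help and that the chlorine would get in the way where C4 meets C6. The barrier was therefore expected to lie somewhat above that of the unsubstituted parent reaction. For the reaction energy, the forecaster thought that trading two pi bonds for two sigma bonds should release a lot of energy, and that the halogens would change this little.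

A word on conventions: unless something else is named, an energy here is an electronic energy at ωB97M-V/def2-TZVP on geometries from B3LYP-D3(BJ)/def2-SVP in the gas phase, and a barrier is counted from the separated molecules. For this saddle point the calculation finds a 20.3 kcal/mol barrier in electronic energy above the separated molecules at ωB97M-V/def2-TZVP//B3LYP-D3(BJ)/def2-SVP in the gas phase. The blind forecast of 22.0 kcal/mol for the barrier in electronic energy above the separated molecules at ωB97M-V/def2-TZVP//B3LYP-D3(BJ)/def2-SVP in the gas phase was 1.7 kcal/mol too high, which counts as a hit. As for the energy of the whole reaction, the blind forecast of -36.0 kcal/mol for the reaction energy in electronic energy between the separate, relaxed molecules of the two sides at ωB97M-V/def2-TZVP//B3LYP-D3(BJ)/def2-SVP in the gas phase was 11.2 kcal/mol too high.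

That barrier is only one way of quoting this saddle point. With vibrations included, going from electronic energy to electronic energy with zero-point energy at B3LYP-D3(BJ)/def2-SVP in the gas phase raises the barrier, counted from the separated molecules, by 1.7 kcal/mol. Next, going from electronic energy to enthalpy at B3LYP-D3(BJ)/def2-SVP in the gas phase moves the barrier, counted from the separated molecules, by 0.8 kcal/mol, which counts as about the same. The free energy is another matter: going from electronic energy to free energy (harmonic, 1 atm) at B3LYP-D3(BJ)/def2-SVP in the gas phase raises the barrier, counted from the separated molecules, by 14.8 kcal/mol. Soft vibrations can be handled after Grimme: the entropy of each vibration is placed between that of a harmonic oscillator and that of a free rotor, closer to the rotor the softer the vibration is, while zero-point energy and enthalpy stay harmonic. Treated this way, going from electronic energy to free energy (low modes after Grimme, 1 atm) at B3LYP-D3(BJ)/def2-SVP in the gas phase raises the barrier, counted from the separated molecules, by 15.3 kcal/mol. Changing the standard state as well leaves a 33.6 kcal/mol barrier in free energy (low modes after Grimme, 1 M) above the separated molecules at ωB97M-V/def2-TZVP//B3LYP-D3(BJ)/def2-SVP in the gas phase.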